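The methoxycarbonyl member: `COC(=O)[C:5]1=[CH:1]C[CH:6]=[CH:8]1.FC(F)(F)[CH:2]=[O:3]>>COC(=O)[C:5]1=[CH:8][C@H:6]2C[C@@H:1]1[O:3][C@@H:2]2C(F)(F)F`

The methyl member: `C[C:5]1=[CH:1]C[CH:6]=[CH:8]1.FC(F)(F)[CH:2]=[O:3]>>C[C:5]1=[CH:8][C@H:6]2C[C@@H:1]1[O:3][C@@H:2]2C(F)(F)F`

Read from left to right, both reactions drawn here are of one class: each is a hetero-Diels-Alder reaction of a diene with a heterodienophile.

The single change between the two drawings sits on C5: the methoxycarbonyl member has a methoxycarbonyl group there, the methyl member a methyl group. Everything else in the two drawings is the same. In each member the diene is a substituted cyclopentadiene, a ring of five carbons in which C5 and C1 share one double bond, C6 and C8 share the other, C8 is singly bonded to C5, and an unlabelled methylene links C1 and C6. The heterodienophile in both is trifluoroacetaldehyde: C2 bears the trifluoromethyl group and a hydrogen, and is double-bonded to O3.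

Two new bonds are drawn, the same two in each member: C6-C2 forms at one end of the diene, and C1-O3 forms at the other. No bond breaks outright. C5-C1 drops to a single bond, C6-C8 drops to a single bond, C2-O3 drops to a single bond, and C8-C5 rises to a double bond.

Now the position of the varied group. C5 is an inner carbon of the diene and takes no new bond itself. It stands directly next to C1, the carbon bonded to O3 in the product, and two bonds from C6.

Each product is a bicyclic ether: a ring of six atoms, C1, O3, C2, C6, C8 and C5, spanned between C1 and C6 by the methylene.

The geometries come from the gas phase for both media; which barrier is the lower is said only for gaps over 1.0 kcal/mol; electronic energy and the level B3LYP-D3(BJ)/def2-SVP hold for every barrier here; either member's barrier starts from the separated molecules. The members are compared by their exo transition states, and the endo ones are left out.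

The methoxycarbonyl member's barrier stands at 8.2 kcal/mol and the methyl member's at 7.4 kcal/mol in the gas phase; the gap, 0.8 kcal/mol, is too close to call.

For the methoxycarbonyl member the barrier in a conductor-like polarizable continuum model of acetonitrile is 8.4 kcal/mol, for the methyl member it is 6.6 kcal/mol; the gap is 1.8 kcal/mol, and the lower barrier is the methyl member's.

Set against the gas phase, the conductor-like model of acetonitrile moves the methoxycarbonyl member's barrier by +0.2 kcal/mol and the methyl member's by -0.8 kcal/mol; taken as the methyl member's barrier less the methoxycarbonyl member's, the gap is -0.8 kcal/mol in the gas phase and -1.8 kcal/mol in the conductor-like model of acetonitrile, a move of 1.0 kcal/mol.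

For the 501 pairs counted in this class, which 513 reactions make up, the same change of medium moves a barrier by 0.9 kcal/mol in the median and a pair's gap by 0.6 kcal/mol, sizes without sign; eight of ten gaps move by 1.3 kcal/mol or less; of the 350 pairs whose gap is called in the gas phase, the order is kept in the conductor-like model of acetonitrile by 322, turned round by none and too close to call for 28; this pair is among those counted.

Where a further pair of the class comes in, take the gap in the gas phase as the estimate of the gap in the conductor-like model of acetonitrile, usually to within 1.3 kcal/mol; a single barrier moves further, though by less than twice as much: 0.9 kcal/mol in the median against 0.6 kcal/mol; these numbers leave aside how near the continuum model comes to the truth.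

With 1.0 kcal/mol, the move of this pair's gap lies within the 1.3 kcal/mol that eight of ten keep; and an order that cannot be called in the gas phase is called in the conductor-like model of acetonitrile: the lower barrier is the methyl member's.

How often such an estimate holds was counted on some computed cases of the class; for further cases it may hold less often.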